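`CCc1ccccc1-[c:6]1[n:8][n:2][n:7](C)[n:3]1`

The bonds at stake are C6-N8, N7-N2, C6-N3 and N2-N8, all between labelled atoms of `CCc1ccccc1-[c:6]1[n:8][n:2][n:7](C)[n:3]1>>CCc1ccccc1[C:6]#[N+:3][N-:7]C.[N:8]#[N:2]`. As drawn, from left to right, this step is a loss of dinitrogen from a 2,5-disubstituted tetrazole to a nitrile imine. The reactant is one neutral molecule built on a five-membered ring of one carbon and four nitrogens, read round the ring as C6, N8, N2, N7, N3. C6 is the only ring carbon. Besides its two ring neighbours, N8 and N3, it bears a phenyl ring, and that phenyl ring carries an ethyl group on the carbon ortho to C6. N7 bears a methyl group, while N8, N2 and N3 carry no substituent. N3 stands between C6 and N7 on one side of the ring; N8 and N2 stand between them on the other.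

The ring is cut in two places: C6-N8 breaks, and N7-N2 breaks. That divides the five ring atoms into two fragments, one holding N8 and N2 alone, the other holding C6, N3 and N7 with both substituents. The two remaining changes lie in bonds that already exist in the ring: C6-N3 and N2-N8 each gain in bond order. The reaction as drawn joins no two atoms that were unbonded in the reactant.

What is new on the right of the arrow is a triple bond between N2 and N8, which make up dinitrogen, and an open chain with a triple bond between C6 and N3. In that chain N3 bears a formal positive charge, and N7, still holding its methyl group, bears a formal negative charge. Counted from the reactant at its lowest located minimum; in this class one molecule passes through the saddle point; all at B3LYP-D3(BJ)/def2-SVP in the gas phase, the geometries and harmonic frequencies too. Vibrations keep half a quantum each even at absolute zero: the zero-point energy; its change on the way to the saddle point goes into the barrier. The barrier goes from 42.4 kcal/mol in electronic energy to 38.6 kcal/mol with zero-point energy: by -3.8 kcal/mol. Over 197 counted reactions of the class: a median of -3.7 kcal/mol, -3.9 kcal/mol to -3.6 kcal/mol for four in five. A margin of 0.2 kcal/mol around the electronic barrier less 3.7 kcal/mol took in at least four in five of these reactions: keep it for a further reaction. Here: 42.4 kcal/mol less 3.7 kcal/mol leaves 38.7 kcal/mol, against 38.6 kcal/mol computed: 0.1 kcal/mol apart, inside the margin.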